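`C[N-:1][N+:5]#[C:4]c1ccccc1.CO[C:8]#[C:9]C`

Five atoms, one ring, and that is where I start. The reacting atoms are N1, N5, C4, C9 and C8, and at the transition state they form a ring of five. Here is the step as drawn: `C[N-:1][N+:5]#[C:4]c1ccccc1.CO[C:8]#[C:9]C>>CO[c:8]1[n:1](C)[n:5][c:4](-c2ccccc2)[c:9]1C`. The step drawn here, read from left to right, is a 1,3-dipolar cycloaddition of a nitrile imine to an alkyne.

Now I read the partners atom by atom. One partner is `C[N-:1][N+:5]#[C:4]c1ccccc1`. N1 carries a methyl group and the negative formal charge. N5 carries the positive formal charge and stands between N1 and C4. C4 carries the phenyl ring, and a triple bond joins it to N5. The other partner is `C[C:9]#[C:8]OC`. C8 carries the methoxy group, C9 carries a methyl group, and a triple bond joins the two. I commit to the connections now. C4 must reach C9, and N1 must reach C8. Two bonds form: C4-C9 and N1-C8. The product is `CO[c:8]1[c:9](C)[c:4](-c2ccccc2)[n:5][n:1]1C`. Its ring runs N1, N5, C4, C9, C8 and back to N1. N1 keeps its methyl group, C4 its phenyl ring, C8 its methoxy group and C9 its methyl group. N5 carries no substituent. Both triple bonds of the partners are gone from the drawing.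

I fix my terms next. Here the level is B3LYP-D3(BJ)/def2-SVP in the gas phase, energies are told in electronic energy and a barrier is measured from the complex of the two partners, save where something else is named. Bond orders are Wiberg bond orders in the IAO basis.

I take the atoms in pairs: C4 with C9, N1 with C8. In the calculation, 1% of the way along the stretch of the path in which the bonds change, the electronic energy at B3LYP-D3(BJ)/def2-SVP in the gas phase lies 9.3 kcal/mol above the complex of the two partners; C4-C9 measures 2.64 Å (bond order 0.07), N1-C8 measures 2.57 Å (0.07).

Where does the transition state lie? The transition state comes at 19% of the stretch of the path in which the bonds change.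

How high is that point? The calculation gives a 12.0 kcal/mol barrier at B3LYP-D3(BJ)/def2-SVP in the gas phase, in electronic energy, above the complex of the two partners. Beside it stands a 13.6 kcal/mol barrier at ωB97M-V/def2-TZVP//B3LYP-D3(BJ)/def2-SVP in the gas phase, in electronic energy, above the complex of the two partners.

How far have the two forming bonds come there? At the transition state the two forming bonds stand, on average, at 15% of their change in bond order; under 40% counts as early and over 60% as late, so it is early; the per cent of the stretch measures something else, the place on the way.

Which of the two bonds stands further on there? At the transition state, N1-C8 and C4-C9 are about equally far along.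

Do C4-C9 and N1-C8 change together, or one after the other? Along the path C4-C9 and N1-C8 change together.

At what place on the path is each bond half changed? C4-C9 is half changed at 48% of the stretch of the path in which the bonds change, and N1-C8 is half changed at 51% of that stretch. The path runs in one stage.

I return to the same two pairs, C4 with C9 and N1 with C8. 49% of the way along the stretch of the path in which the bonds change, the electronic energy at B3LYP-D3(BJ)/def2-SVP in the gas phase lies 6.7 kcal/mol below the complex of the two partners; C4-C9 measures 2.03 Å (bond order 0.66), N1-C8 measures 1.99 Å (0.58).

From the point at 49% of that stretch the energy has 101.4 kcal/mol yet to fall to the minimum at the product end of the path. The step carries a reaction energy of -108.1 kcal/mol at B3LYP-D3(BJ)/def2-SVP in the gas phase, in electronic energy, between the minima at the two ends of the path.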